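Let us put it on the board: `C=[C:9]([O:4]O)[CH:6](C)[C:3](=O)O>>C=[C:9]=[CH:6]C.O=[C:3](O)[O:4]O`.

The forecaster's first thought on seeing this was of a four-centre fragmentation, and it reasoned that C3, C6, C9 and O4 would close a ring of four atoms at the transition state.

We can check the pieces of that picture against the drawing. C3 is the carboxyl carbon and stands on C6, which also carries a methyl group. O4 is the inner oxygen of the peroxide and stands on C9, which also carries the methylene end. So C3-O4 forms, C6-C3 and C9-O4 break, and C6-C9 rises to a double bond. The carboxyl group moves from carbon to oxygen, which leaves `C=C=CC` on one side and `O=C(O)OO` on the other.

Now we follow the forecaster through the energy. It judged a cyclic four-centre shift of this sort to be electronically unfavourable. It thought the carboxyl carbon a reasonable acceptor for the oxygen lone pair, and it expected the methyl group on C6 to help the developing allene. Those two effects should temper the barrier somewhat, though not dramatically.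

Then we come to the geometry. The forecaster reasoned that C6-C3 would be considerably stretched, since the transition state would already have allene character at C6. C9-O4 should be less extended, since it would start from a shorter bond and would be assisted by the approaching C3. The forecaster assumed that C3-O4 would be only partly formed. The forecaster concluded that the transition state would sit midway along the path, in a central position.

Now we turn to the calculation, and first to its terms: barriers are counted from the minimum at the reactant end of the path; unless something else is named they are given in electronic energy, in the gas phase, at M06-2X/def2-TZVP//B3LYP-D3(BJ)/def2-SVP. Between the two ends of the path we have a reaction energy in electronic energy between the minima at the two ends of the path at M06-2X/def2-TZVP//B3LYP-D3(BJ)/def2-SVP in the gas phase that comes to 19.2 kcal/mol.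

How high is the climb? The calculation gives a 75.6 kcal/mol barrier in electronic energy above the minimum at the reactant end of the path at M06-2X/def2-TZVP//B3LYP-D3(BJ)/def2-SVP in the gas phase. The blind forecast of 47.0 kcal/mol for the barrier in electronic energy above the minimum at the reactant end of the path at M06-2X/def2-TZVP//B3LYP-D3(BJ)/def2-SVP in the gas phase was 28.6 kcal/mol too low.

Next we look at the carbon-carbon bond that breaks. The optimised reactant has a C6-C3 distance of 1.54 Å at the reactant end of the path, and the saddle point has a C6-C3 distance of 1.99 Å at the transition state. The forecast of 2.15 Å for C6-C3 was 0.16 Å too long.

On to the other breaking bond, where we write down a C9-O4 distance of 1.38 Å at the reactant end of the path and, beside it, a C9-O4 distance of 1.95 Å at the transition state. The forecast of 1.85 Å for C9-O4 was 0.10 Å too short, which counts as a hit.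

The forming bond shows a C3-O4 distance of 1.59 Å, then a C3-O4 distance of 1.36 Å at the product end of the path.

What moves at the saddle point? The computed structure has a single imaginary frequency of 629i cm-1. C6-C3 makes up 59% of the stretching of the three forming and breaking bonds in the imaginary mode, C9-O4 makes up 27% of the stretching of the three forming and breaking bonds in the imaginary mode, and C3-O4 makes up 13% of the stretching of the three forming and breaking bonds in the imaginary mode.

How far has each bond come? The bond orders are of Wiberg's kind, in the IAO basis and the charges are IAO charges, at B3LYP-D3(BJ)/def2-SVP. At the saddle point we read a C3-O4 bond order of 0.65 at the transition state, a C6-C3 bond order of 0.42 and a C9-O4 bond order of 0.33, and the allene link stands at a C6-C9 bond order of 1.34. The bond order of C9-O4 at the transition state, 0.33, is smaller than that of C6-C3, 0.42. Along the path the bonds change in one stage, and along the path C3-O4 and C9-O4 change together. On average the three forming and breaking bonds stand at 62% of their change in bond order at the transition state.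

As for the place of the saddle point along the path, the blind forecast that the transition state would be central does not hold: the saddle point is late.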